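Which groups sit on the four reacting atoms? The ketene `O=[C:3]=[CH:7]Br` has its central carbon C3 bonded to the ketene oxygen and doubly bonded to C7, and C7 carries a bromine and a hydrogen. The aldehyde `[O:5]=[CH:6]C(F)F` has its carbonyl carbon C6 joined to a difluoromethyl group and a hydrogen, and doubly bonded to O5. The product `O=[C:3]1[O:5][C@@H:6](C(F)F)[C@H:7]1Br` is a lactone with a four-membered ring. In that ring the bromine stands on C7 and the difluoromethyl group stands on C6. Two bonds form, C7-C6 and C3-O5. C7-C3 drops to a single bond, and so does C6-O5.

Which of the new bonds should come first? The forecaster reasoned that C3 would be the most electrophilic site and that the lone pair of O5 would be the natural donor. It thought that the bromine on C7 would enhance the electrophilicity of C3 and favour early attack by oxygen. It also thought that the difluoromethyl group would make O5 a weaker donor and C6 a better acceptor for the ring closure. From the structures, C3-O5 would then lead and C7-C6 would follow.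

How should the path run? The forecaster argued that the difluoromethyl group would destabilize a free cation at C6, so that no true intermediate should appear. It pictured a single saddle with a drawn-out second phase and expected a path in two stages.

Where should the saddle lie, and how high? The forecaster pictured the leading bond around the middle of its change at the transition state, and it concluded that the transition state would be central. It thought that closing a four-membered ring without a catalyst would be demanding and that the halogens would lower the barrier somewhat.

What does the climb look like? Unless something else is named, an energy here is an electronic energy at B3LYP-D3(BJ)/def2-SVP in the gas phase, and a barrier is counted from the complex of the two partners. The bond orders are of Wiberg's kind, in the IAO basis and the charges are IAO charges. The two forming bonds are the things to look at on the way up. At 26% of the stretch of the path in which the bonds change the electronic energy at B3LYP-D3(BJ)/def2-SVP in the gas phase is 20.2 kcal/mol above the complex of the two partners, with C7-C6 at 2.21 Å (bond order 0.27), C3-O5 at 2.01 Å (0.26).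

How high is the top? In the calculation the saddle point has a barrier in electronic energy above the complex of the two partners at B3LYP-D3(BJ)/def2-SVP in the gas phase that comes to 20.4 kcal/mol. Beside it stands a barrier in electronic energy above the complex of the two partners at ωB97M-V/def2-TZVP//B3LYP-D3(BJ)/def2-SVP in the gas phase that comes to 22.4 kcal/mol. On the height, the blind forecast of 26.0 kcal/mol for the barrier in electronic energy above the complex of the two partners at B3LYP-D3(BJ)/def2-SVP in the gas phase came out 5.6 kcal/mol too high.

Where on the path does the top stand? The transition state lies at 29% of the stretch of the path in which the bonds change. The blind forecast that the transition state would be central does not hold: judged by how far the bond changes have come, the transition state is early.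

What is there to see past the saddle point? The same two forming bonds are again the place to look. At 49% of the stretch of the path in which the bonds change the electronic energy at B3LYP-D3(BJ)/def2-SVP in the gas phase is 9.8 kcal/mol above the complex of the two partners, with C7-C6 at 1.95 Å (bond order 0.68), C3-O5 at 1.63 Å (0.68).

Do the two new bonds change one after the other, or in one sweep? C7-C6 reaches half of its change at 38% of the stretch of the path in which the bonds change, and C3-O5 reaches half of its change at 40% of that stretch. As for the sequence, the blind forecast that C3-O5 would change before C7-C6 along the path stays open: the calculation does not settle it. The forecast that the path would run in two stages does not hold: along the path the bonds change in one stage.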